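Start from the drawing and from the groups on or next to the reacting atoms: `C/[N:7]=[CH:9]/[CH:3]=[C:1](/c1cc(F)cc(F)c1)[O:6][C:8](C)=O>>C[N:7](/[CH:9]=[CH:3]\[C:1](c1cc(F)cc(F)c1)=[O:6])[C:8](C)=O`.

The step drawn here, read from left to right, is a 1,5-shift of an acyl group from oxygen to nitrogen.

Left side: an open chain, an enol acetate at one end and an imine at the other. C8 is the acetyl carbon; it carries a methyl group and a carbonyl oxygen, and its third bond goes to O6. O6 sits on C1, and C1 also bears the aryl ring, a phenyl with two fluorine atoms, each meta to C1. From C1 the chain runs through C3 and C9, each with one hydrogen, to N7. N7 is the imine nitrogen, double-bonded to C9, with a methyl group as its one other substituent. Across the C3-C1 double bond, C9 and O6 stand cis. Across the N7-C9 double bond, the methyl group and C3 stand trans.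

Right side: again an open chain, now an amide at one end and an aryl ketone at the other. N7 is the amide nitrogen, bonded to its methyl group, to C9 and to the acetyl carbon C8. C1 is the ketone carbon, with O6 as its carbonyl oxygen, and it keeps the aryl ring. Across the C9-C3 double bond, N7 and C1 stand cis.

The new bond is N7-C8. O6-C8 breaks, and C8 passes from O6 to N7. Along the chain, C1-O6 rises to a double bond, C3-C1 drops to a single bond, C9-C3 rises to a double bond, and N7-C9 drops to a single bond.

A reaction energy is the difference between the reactant and the product, each at its lowest located minimum; the energies are electronic, in the gas phase; both levels are run on one set of geometries, from B3LYP-D3(BJ)/def2-SVP. This step's reaction energy reads -12.4 kcal/mol at B3LYP-D3(BJ)/def2-SVP and -9.4 kcal/mol at ωB97M-V/def2-TZVP, a shift of +3.0 kcal/mol. Over 156 counted steps of this class, the median shift is +2.6 kcal/mol and eight of ten fall between +0.7 kcal/mol and +3.4 kcal/mol; among those counted, this step lies inside that span. For a further step of this class, the estimate of the reaction energy at ωB97M-V/def2-TZVP is the value at B3LYP-D3(BJ)/def2-SVP plus 2.6 kcal/mol, with a margin of 1.9 kcal/mol, as far as that span reaches from the median; the margin is on the shift between the two levels alone, not on how accurate either level is. For this step the rule yields -12.4 kcal/mol plus 2.6 kcal/mol, that is -9.8 kcal/mol, where ωB97M-V/def2-TZVP gives -9.4 kcal/mol, 0.4 kcal/mol away, inside the margin.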